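In `c1[nH]c[c:7]([NH2:2])[n:8]1>>c1[nH][cH+][nH:8][c:7]1[NH-:2]`, which bonds do you have to make and break? You make N8-H2 and you break N2-H2. This step is classed by the bonds that change in it: a hydrogen-nitrogen bond forms and a hydrogen-nitrogen bond breaks; the other members are steps that start from one molecule, taken from two public data sets and computed anew, that share this pattern. In the steps of one class the same bonds change and the same ones share an atom; the members have at most 10 non-hydrogen atoms.

What molecule do you start from? It is an imidazole, a five-membered ring of three carbons and two nitrogens, and it carries an amino group. Where does that group sit? Its nitrogen, N2, stands on the ring carbon C7 and holds two hydrogens, one of them H2. Now walk the ring with me. From C7 you reach a carbon with one hydrogen, then a nitrogen with its own hydrogen, then a second carbon with one hydrogen, and then N8, which closes the ring back onto C7. As drawn, N8 holds no hydrogen. What separates the two nitrogens of the reaction? Both N2 and N8 are bonded to C7, so H2 changes between two nitrogens that stand two bonds apart. And what is new in the product? N8 bears the former H2, and N2 holds one hydrogen and a formal negative charge. The second carbon, the one bonded to N8, carries a formal positive charge.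

The two barriers told here count from the minimum at the reactant end of the path; in this class one molecule passes through the saddle point; all at B3LYP-D3(BJ)/def2-SVP in the gas phase, the geometries and harmonic frequencies too. To the electronic barrier is added the change in zero-point energy, the energy that a molecule's vibrations keep even at absolute zero. This step's barrier: 60.8 kcal/mol in electronic energy, 56.6 kcal/mol with zero-point energy; the correction is -4.2 kcal/mol. The class is counted over 60 steps: their median correction is -3.4 kcal/mol, and four in five of them fall between -4.0 kcal/mol and -2.8 kcal/mol; the step told here lies under that range. For a further step of the class: its electronic barrier less 3.4 kcal/mol, margin 0.6 kcal/mol: enough in at least four of five counted steps. Here: 57.4 kcal/mol with the median correction, 56.6 kcal/mol by the calculation: 0.8 kcal/mol apart, outside the margin.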